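`FC(F)(F)[C:5]#[N+:3][N-:4]c1ccccc1.C[CH:9]=[O:7]`

Two bonds have to be made, C5-O7 and N4-C9, and none has to break outright: `FC(F)(F)[C:5]#[N+:3][N-:4]c1ccccc1.C[CH:9]=[O:7]>>C[C@@H:9]1[N:4](c2ccccc2)[N:3]=[C:5](C(F)(F)F)[O:7]1`.

As drawn, from left to right, this step is a 1,3-dipolar cycloaddition of a nitrile imine to a carbonyl group.

The nitrile imine `FC(F)(F)[C:5]#[N+:3][N-:4]c1ccccc1` is a chain of three atoms, C5, N3 and N4, drawn with a triple bond between C5 and N3, a positive formal charge on N3 and a negative formal charge on N4. C5 carries a trifluoromethyl group and N4 a phenyl group. The aldehyde `C[CH:9]=[O:7]` is acetaldehyde: its carbonyl carbon C9 bears a methyl group and a hydrogen, and its carbonyl oxygen is O7. C5-O7 joins the carbon end of the chain to the carbonyl oxygen, and N4-C9 joins the nitrogen end of the chain to the carbonyl carbon. C5-N3 drops to a double bond and O7-C9 drops to a single bond, and the formal charges on N3 and N4 are gone. The product `C[C@@H:9]1[N:4](c2ccccc2)[N:3]=[C:5](C(F)(F)F)[O:7]1` is a neutral five-membered ring of O7, C5, N3, N4 and C9, in which C5 now bears the ring oxygen O7 beside its trifluoromethyl group, and C9 is a stereocentre carrying methyl, hydrogen, O7 and N4.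

Electronic energies in the gas phase, barriers from the separated molecules; both levels on geometries from B3LYP-D3(BJ)/def2-SVP. +3.8 kcal/mol: by so much this step's barrier moves from B3LYP-D3(BJ)/def2-SVP, 3.5 kcal/mol, to ωB97M-V/def2-TZVP, 7.3 kcal/mol. That move has a median of +2.5 kcal/mol in its class (46 steps computed alike) and runs from +1.6 kcal/mol to +4.6 kcal/mol in eight of ten: this step lies inside that span. For a next step of this class computed alike, add the class's median to its barrier at B3LYP-D3(BJ)/def2-SVP and allow 2.1 kcal/mol either way for the barrier at ωB97M-V/def2-TZVP: the sum lay that near in eight of ten or more of the steps counted. With nothing added this step's barriers at B3LYP-D3(BJ)/def2-SVP and at ωB97M-V/def2-TZVP lie 3.8 kcal/mol apart; once the median is added the distance is 1.3 kcal/mol (the sum: 6.0 kcal/mol): within the allowance. This step belongs to the 46 steps counted.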